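The bonds to make and break in `C1C([C@H]([C@]2(C)CC[C@@H](O)[C@@]([C@H]2C1)(C)C[OH:1])/C=C/C1=CC(/OC1=O)=C/CCC)=C.c1cn(c[n+:7]1[C:2](C)=O)C.C(=O)(C)[O-:9]>>C1(CC[C@@H]2[C@@](C)([C@H](O)CC[C@@]2(C)[C@@H]1/C=C/C1C(=O)O/C(=C\CCC)C=1)C[O:1][C:2](=O)C)=C.C([OH:9])(=O)C.c1cn(C)c[n:7]1` are O1-C2 and H1-O9 on the making side, C2-N7 and O1-H1 on the breaking side. What happens here is an acyl transfer from an acyl imidazolium ion to an alcohol, with a carboxylate taking the proton.

Take the partners one at a time. In the substrate, O1 is the oxygen of a primary alcohol: it sits on a methylene group, and that methylene group hangs on a ring carbon that also carries a methyl group. The neighbouring ring carbon bears a second hydroxyl group, which stands unchanged in the product. In the acetyl methylimidazolium, C2 is the carbonyl carbon of the acetyl group, bonded to N7, to a methyl group and to a doubly bonded oxygen. The formal positive charge is drawn on N7. In the acetate, the formal negative charge is drawn on O9. In the products, the former H1 sits on O9, C2 sits on O1, and the ring with N7 is neutral.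

At the saddle point, how long is each of these bonds? Where does H1 stand between O1 and O9, and how much of C2-N7 remains?

For the bonds to break, the computation returns C2-N7 of length 1.44 Å at the path's reactant end and O1-H1 at 0.99 Å at the path's reactant end. The bonds to make come out with O1-C2 measuring 1.36 Å at the end of the path and H1-O9 at 0.99 Å at the path's end. Set beside these, the computed structure shows lengths of 1.87 Å for O1-C2 and 1.17 Å for H1-O9 and 1.53 Å for C2-N7 and 1.25 Å for O1-H1 at the transition state.

Here, the Wiberg bond orders were taken from GFN2-xTB. How much bond is there in each case? The bonds to make show an O1-C2 bond order of 0.40 at the saddle point and an H1-O9 bond order of 0.48. The bonds to break show a C2-N7 bond order of 0.81 and an O1-H1 bond order of 0.35.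

Now for the energies: barriers count from the minimum on the reactant side, as gas-phase electronic energy; at the start of the path the molecules form a single complex. A neural network potential named OrbMol v2 supplied both geometries and energies. The potential was fitted to ωB97M-V/def2-TZVPD. A small network trained on related steps at the potential's target DFT level corrected each electronic energy.

How high is the climb? The calculation shows a barrier of 15.5 kcal/mol. And where does the step finish? The balance is an energy change of -14.7 kcal/mol from the first minimum to the last, the products staying together as one complex. One arrangement and conformer of the partners was followed, and a lower one may exist. The electronic energies include no zero-point energy, while a hydrogen moves in this step. At the end of this path the imidazole has left the carbon; a shallow tetrahedral adduct on the way is not ruled out at the reference level.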